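What sits where, from the drawing: `O=C/[C:7](=[CH:6]\CCCC[CH:8]=[CH2:2])[CH:9]=[CH2:5]>>O=C[C:7]1=[CH:9][CH2:5][CH2:2][C@@H:8]2CCCC[C@H:6]21`. C7 carries the aldehyde group and is double-bonded to C6. On its other side C7 holds C9, whose double bond ends in the methylene end C5. C6 carries a chain of four methylene carbons leading to C8, whose double bond ends in the methylene end C2. Two bonds form, C6-C8 and C5-C2. C7-C9 rises to a double bond. C6-C7 drops to a single bond, C9-C5 drops to a single bond and C8-C2 drops to a single bond. The product as drawn has two fused six-membered rings. At the saddle point the ring fusion is trans.

As drawn, from left to right, this step is an intramolecular Diels-Alder reaction.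

From the structures alone, the forecaster reasoned that the alkene partner was unactivated. It reasoned that an aldehyde on an internal diene carbon would give weak electronic help. The four-carbon tether was expected to reach the trans-fused arrangement easily. The forecaster argued that part of the barrier would be the cost of rotating the extended reactant into the shape the diene needs and folding the chain. For the whole step, the forecaster reasoned that two new carbon-carbon single bonds replacing two pi bonds would release energy. It expected the lost conjugation of the reactant and the new bicyclic frame to take back part of that. The conjugation of the aldehyde with the remaining double bond should survive.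

Now the height. Unless the sentence names something else, read every energy as electronic energy at ωB97M-V/def2-TZVP on geometries from B3LYP-D3(BJ)/def2-SVP in the gas phase and every barrier as measured from the reactant at its lowest located minimum. Counted that way, the step needs a 25.3 kcal/mol barrier at ωB97M-V/def2-TZVP//B3LYP-D3(BJ)/def2-SVP in the gas phase, in electronic energy, above the reactant at its lowest located minimum. On that height, the blind forecast of 27.0 kcal/mol for the barrier in electronic energy above the reactant at its lowest located minimum at ωB97M-V/def2-TZVP//B3LYP-D3(BJ)/def2-SVP in the gas phase was 1.7 kcal/mol too high, which counts as a hit.

The minimum at the reactant end of the path is a starting point of its own, and from there the calculation has a 21.6 kcal/mol barrier at ωB97M-V/def2-TZVP//B3LYP-D3(BJ)/def2-SVP in the gas phase, in electronic energy, above the minimum at the reactant end of the path.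

Next the level of theory. Level after level on the same structures (the saddle point and the minima on both sides, from B3LYP-D3(BJ)/def2-SVP), the barrier in electronic energy above the reactant at its lowest located minimum in the gas phase reads 20.3 kcal/mol at B3LYP-D3(BJ)/def2-SVP, 20.1 kcal/mol at B3LYP-D3(BJ)/6-31G(d), 24.0 kcal/mol at M06-2X/6-311+G(d,p), 26.4 kcal/mol at ωB97X-D/def2-TZVP and 25.3 kcal/mol at ωB97M-V/def2-TZVP. Take the geometry's own level as the reference. From B3LYP-D3(BJ)/def2-SVP to B3LYP-D3(BJ)/6-31G(d)//B3LYP-D3(BJ)/def2-SVP the barrier, counted from the reactant at its lowest located minimum, moves by 0.2 kcal/mol: the two values count as about the same; both barriers are in electronic energy in the gas phase. Next, from B3LYP-D3(BJ)/def2-SVP to M06-2X/6-311+G(d,p)//B3LYP-D3(BJ)/def2-SVP the barrier, counted from the reactant at its lowest located minimum, rises by 3.7 kcal/mol; both barriers are in electronic energy in the gas phase. Third in this group, from B3LYP-D3(BJ)/def2-SVP to ωB97X-D/def2-TZVP//B3LYP-D3(BJ)/def2-SVP the barrier, counted from the reactant at its lowest located minimum, rises by 6.1 kcal/mol; both barriers are in electronic energy in the gas phase.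

For the first solvent, at B3LYP-D3(BJ)/def2-SVP, in electronic energy, a conductor-like polarizable continuum model of acetonitrile in place of the gas phase moves the barrier, counted from the reactant at its lowest located minimum, by 0.6 kcal/mol: the two values count as about the same, and at B3LYP-D3(BJ)/def2-SVP, in electronic energy, the SMD (solvation model based on density) continuum model of acetonitrile in place of the gas phase moves the barrier, counted from the reactant at its lowest located minimum, by 0.9 kcal/mol: the two values count as about the same. For the second solvent, at B3LYP-D3(BJ)/def2-SVP, in electronic energy, a conductor-like polarizable continuum model of toluene in place of the gas phase moves the barrier, counted from the reactant at its lowest located minimum, by 0.3 kcal/mol: the two values count as about the same, and at B3LYP-D3(BJ)/def2-SVP, in electronic energy, the SMD (solvation model based on density) continuum model of toluene in place of the gas phase moves the barrier, counted from the reactant at its lowest located minimum, by 0.7 kcal/mol: the two values count as about the same.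

Where the step leads. The path has a reaction energy of -41.1 kcal/mol at ωB97M-V/def2-TZVP//B3LYP-D3(BJ)/def2-SVP in the gas phase, in electronic energy, between the minima at the two ends of the path. The geometry's own level has a reaction energy of -38.7 kcal/mol at B3LYP-D3(BJ)/def2-SVP in the gas phase, in electronic energy, between the minima at the two ends of the path. The step also has a reaction energy of -46.1 kcal/mol at ωB97M-V/def2-TZVP//B3LYP-D3(BJ)/def2-SVP in the gas phase, in electronic energy, between the reactant and the product, each at its lowest located minimum. The blind forecast of -38.0 kcal/mol for the reaction energy in electronic energy between the reactant and the product, each at its lowest located minimum at ωB97M-V/def2-TZVP//B3LYP-D3(BJ)/def2-SVP in the gas phase was 8.1 kcal/mol too high.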